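In `COc1ccc([CH:2]=[N+:6]=[N-:4])cc1.CS[CH:9]=[CH2:5]>>COc1ccc([C@@H:2]2[N:6]=[N:4][C@H:9](SC)[CH2:5]2)cc1`, two bonds have to be made, C2-C5 and N4-C9. The step drawn here, read from left to right, is a 1,3-dipolar cycloaddition of a diazo compound to an alkene. The diazo compound `COc1ccc([CH:2]=[N+:6]=[N-:4])cc1` is an aryl diazomethane: C2 carries one hydrogen and a benzene ring, and that ring has a methoxy group para to C2. From C2 the diazo unit runs through the central nitrogen N6, which bears the formal positive charge, to the terminal nitrogen N4, which bears the formal negative charge. The alkene `CS[CH:9]=[CH2:5]` is methyl vinyl sulfide. Its C9 carries one hydrogen and the sulfur of a methylthio group, and its C5 is an unsubstituted methylene end. The two termini of the diazo unit pair with the two alkene carbons in one way as drawn: C2 bonds to the methylene end C5, and N4 bonds to the sulfur-bearing C9. The bond C2-N6 drops to a single bond, and C5-C9 drops to a single bond. N6-N4 is drawn double on both sides of the reaction. No bond to the benzene ring, the methoxy group or the sulfur changes. At the transition state the reacting atoms C2, N6, N4, C9 and C5 form a ring of five atoms. The product `COc1ccc([C@H:2]2[CH2:5][C@@H:9](SC)[N:4]=[N:6]2)cc1` holds a new five-membered ring of three carbons and two nitrogens, and it carries no formal charges. C2 now bears its hydrogen, the aryl group, N6 and C5; C9 now bears its hydrogen, the methylthio sulfur, N4 and C5; both are stereocentres. Counted from the separated molecules: electronic energies, gas phase, geometries from B3LYP-D3(BJ)/def2-SVP throughout. The barrier of this step: 9.8 kcal/mol at B3LYP-D3(BJ)/def2-SVP; 12.6 kcal/mol at B3LYP-D3(BJ)/def2-TZVP; the move, +2.8 kcal/mol. Eight of ten of the 633 steps of its class computed alike show a move between +2.1 kcal/mol and +4.3 kcal/mol, with a median of +2.9 kcal/mol: this step lies inside that span. A next step of this class computed alike: its barrier at B3LYP-D3(BJ)/def2-SVP plus the class's median, give or take 1.4 kcal/mol, is what to expect at B3LYP-D3(BJ)/def2-TZVP: it held in eight of ten or more of these steps. For this step too the sum came within the allowance: 12.7 kcal/mol, 0.1 kcal/mol from its barrier at B3LYP-D3(BJ)/def2-TZVP.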